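`Clc1ccc([C@H:4]2[CH:6]=[CH:9][O:7]2)cc1`

On the left of the board we have a four-membered ring made of one oxygen and three carbons, and it carries a single substituent. That substituent, a chlorophenyl group, sits on C4, which also holds one hydrogen and is bonded to both O7 and C6. The other two ring carbons, C6 and C9, share the ring's double bond and hold one hydrogen each, and C9 is the carbon bonded to O7. Let us write the step out in full: `Clc1ccc([C@H:4]2[CH:6]=[CH:9][O:7]2)cc1>>Clc1ccc(/[CH:4]=[CH:6]\[CH:9]=[O:7])cc1`.

Reading across the arrow, we see that the ring is gone and an open chain runs from the chlorophenyl group through C4, C6 and C9 to O7. O7-C4 breaks, and no new bond forms between atoms that were apart. The remaining changes are in bond order. O7-C9 rises to a double bond, C6-C4 rises to a double bond, and C9-C6 drops to a single bond. The step drawn here, read from left to right, is a four-electron ring opening of a 2H-oxete.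

So we have four bonds to watch, and several open questions. How far has O7-C4 stretched at the saddle point? How do the other three bonds stand there? And how is charge shared between the two ends of the breaking bond?

One word on terms: the charges are IAO charges and the bond orders are of Wiberg's kind, in the IAO basis, at B3LYP-D3(BJ)/def2-SVP.

Let us begin with the breaking bond. The optimised structures have O7-C4 at 1.48 Å at the reactant end of the path and O7-C4 at 2.08 Å at the transition state. In the same structure we find an O7-C4 bond order of 0.43, and O7-C4 has covered 57% of the way to its product bond order. What about the other three bonds on our list? The calculation has an O7-C9 bond order of 1.38, a C6-C4 bond order of 1.19 and a C9-C6 bond order of 1.52.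

Now the two ends of the breaking bond. The oxygen end carries -0.37 e on O7 at the reactant end of the path and -0.45 e on O7 at the transition state. The carbon end carries 0.11 e on C4 at the reactant end of the path and 0.10 e on C4 at the transition state.

Where does this saddle point lie between reactant and product? The transition state is central. How many stages are there on the way? The path has a single stage.

That leaves the energies, so we fix the convention: what follows is electronic energy at ωB97X-D/def2-SVP on geometries from B3LYP-D3(BJ)/def2-SVP in the gas phase wherever nothing else is named, with each barrier counted from the minimum at the reactant end of the path. How high is the climb from the ring? The calculation gives a barrier in electronic energy above the minimum at the reactant end of the path at ωB97X-D/def2-SVP//B3LYP-D3(BJ)/def2-SVP in the gas phase that comes to 30.4 kcal/mol. And where does the step end? The open-chain product `O=C/C=C\c1ccc(Cl)cc1` closes the path with a -25.2 kcal/mol reaction energy in electronic energy between the minima at the two ends of the path at ωB97X-D/def2-SVP//B3LYP-D3(BJ)/def2-SVP in the gas phase.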